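In the reactant `N[C@@H:2]1[CH2:8][N:1](O)[C:9]1=O`, a four-membered lactam, the amino group sits on C2, which also bears one hydrogen and is the sole stereocentre; next to C2 stand the carbonyl carbon C9, with its oxygen, and the methylene carbon C8, while the nitrogen N1, bonded to both C9 and C8, carries a hydroxy group. The step as drawn is `N[C@H:2]1[C:9](=O)[N:1](O)[CH2:8]1>>N[CH:2]=[CH2:8].O=[C:9]=[N:1]O`. In this step, as in every member of its class, a carbon-carbon bond breaks, a carbon-nitrogen bond breaks, a carbon-carbon single bond becomes a double bond and a carbon-nitrogen single bond becomes a double bond; the members are steps that start from one molecule, all from two public data sets and recomputed here. Membership goes by the changing bonds and by which of them share an atom, not by what else the molecule bears; the largest member has 9 non-hydrogen atoms. One molecule gives two here, and neither product holds a ring. The ring bonds C2-C9 and C8-N1 break; they lie opposite each other and share no atom. At the saddle point the reacting atoms C2, C9, N1 and C8 form a ring of four atoms. C2-C8 rises to a double bond in `[CH2:8]=[CH:2]N`, aminoethene, where C2 bears the amino group and one hydrogen and is no longer a stereocentre, and C8 is a methylene end. N1-C9 rises to a double bond in `O=[C:9]=[N:1]O`, an isocyanate whose nitrogen N1 bears the hydroxy group and whose carbon C9 holds double bonds to N1 and to its oxygen. The two barriers told here count from the minimum at the reactant end of the path; in this class one molecule passes through the saddle point; all at B3LYP-D3(BJ)/def2-SVP in the gas phase, the geometries and harmonic frequencies too. Zero-point energy is what a molecule's vibrations keep at absolute zero; a barrier takes in its change from starting point to saddle point. The electronic barrier of this step, 45.8 kcal/mol, becomes 43.4 kcal/mol with zero-point energy: the correction amounts to -2.4 kcal/mol. 77 steps counted for the class: a median correction of -3.1 kcal/mol, four in five between -3.9 kcal/mol and -1.9 kcal/mol; this step's correction lies inside that range. On a further step of the class take 3.1 kcal/mol off the electronic barrier and keep a margin of 1.2 kcal/mol: that held in at least four of five counted steps. 45.8 kcal/mol less 3.1 kcal/mol leaves 42.7 kcal/mol; computed: 43.4 kcal/mol; the gap, 0.7 kcal/mol, lies inside the margin.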